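How far along its path does the saddle point of this step lie, and where does that place the step among its like? The groups at the reacting atoms can be read off the reaction as drawn: `CO[c:3]1[cH:4][cH:2]oc(=O)[cH:9]1.C[C:7]#[CH:8]>>CO[C:3]1=[CH:4][C@H:2]2OC(=O)[C@@H:9]1[CH:8]=[C:7]2C`. The step drawn here, read from left to right, is a Diels-Alder reaction of a 2-pyrone with an alkyne.

The pyrone is `CO[c:3]1[cH:4][cH:2]oc(=O)[cH:9]1` and the alkyne is `[CH:8]#[C:7]C`. The pyrone ring is six-membered, with five carbons and one oxygen, and a carbonyl carbon is bonded to the ring oxygen, which makes the ring a cyclic ester. The other four ring carbons run in the sequence C9, C3, C4, C2. C2 carries one hydrogen and is bonded to the ring oxygen. C9 carries one hydrogen and is bonded to the carbonyl carbon. C3, the neighbour of C9, bears the methoxy group. C4, the neighbour of C2, carries one hydrogen. On the alkyne, C7 bears the methyl group and C8 bears one hydrogen, and C8-C7 is the triple bond.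

Two bonds form. C9-C8 forms between the ring carbon next to the carbonyl carbon and the hydrogen-bearing alkyne carbon. C2-C7 forms between the ring carbon next to the ring oxygen and the methyl-bearing alkyne carbon. No bond is drawn as breaking. Within the four-carbon stretch, C9-C3 drops to a single bond, C4-C2 drops to a single bond, and C3-C4 rises to a double bond. C8-C7 goes from triple to double.

The product is `CO[C:3]1=[CH:4][C@H:2]2OC(=O)[C@@H:9]1[CH:8]=[C:7]2C`. C2 and C9 are its bridgeheads, and each keeps its hydrogen. Three bridges link them. One is C4 and C3, with the methoxy group still on C3. One is C7 and C8, with the methyl group still on C7. The third is the ring oxygen and the carbonyl carbon, so the ester group stays whole. C2 ends up bonded to the ring oxygen, C4 and C7, and C9 to the carbonyl carbon, C3 and C8. How far have C9-C8 and C2-C7 come at the saddle point?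

Counted from the complex of the two partners, the energies are electronic, at B3LYP-D3(BJ)/def2-SVP in the gas phase; how far a bond has come is measured by the share made of its change in Wiberg bond order from end to end of the path. The barrier comes to 30.5 kcal/mol, the reaction energy to -24.1 kcal/mol. The saddle point has C9-C8 at 2.21 Å (bond order 0.35) and C2-C7 at 2.18 Å (bond order 0.35). 36%: so far, on the mean, the two forming bonds have come at the saddle point; over 375 steps of the class, computed alike, the median is 33%, and the middle eight tenths run from 31% to 34%: this step lies over the upper end of that span. These steps split at their median reaction energy, -32.2 kcal/mol: the more downhill half has its saddle points at a median of 32%, the other half at 34%: in this class the bonds have come less far at the saddle points of the more downhill steps; this step is of the less downhill half. Three classes computed alike, in the order of their median reaction energies, each with that median and with the median of how far the bonds have come at its saddle points: a 1,3-dipolar cycloaddition of a nitrile imine to an imine, 42 steps: -52.4 kcal/mol, 21%; this step's class, 375 steps: -32.2 kcal/mol, 33%; a [1,5]-sigmatropic shift of an acyl group around a cyclopentadiene ring, 184 steps: -2.7 kcal/mol, 49%. In this step's class the bonds have come within 2 points of the class's median in eight of ten or more of the steps: so much to allow for on a next step of the class; less far the more downhill that next step is.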